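Which bonds change in `C/[N+:7]([CH2-:9])=[CH:4]\[C:3](C)=O.C1COC([C:2]#[CH:8])O1>>C[N:7]1[CH2:9][CH:8]=[C:2](C2OCCO2)[C@H:4]1[C:3](C)=O`, and how high is the barrier of this step?

None has to be broken; two have to be made, C4-C2 and C9-C8. As drawn, from left to right, this step is a 1,3-dipolar cycloaddition of an azomethine ylide to an alkyne. The ylide is `[CH2-:9]/[N+:7](C)=[CH:4]/[C:3](C)=O`. Its nitrogen N7 carries a methyl group and the formal positive charge, and a double bond joins it to C4. C4 bears one hydrogen and an acetyl group, whose carbonyl carbon is C3. The ylide's other carbon, C9, is a methylene end with the formal negative charge. The alkyne is `[CH:8]#[C:2]C1OCCO1`, with a triple bond between C2 and C8. C8 bears one hydrogen, and C2 bears a dioxolane ring through the carbon that stands between the ring's two oxygens. In the product, `C[C:3](=O)[C@@H:4]1[C:2](C2OCCO2)=[CH:8][CH2:9][N:7]1C`, a new five-membered ring holds N7, C9, C8, C2 and C4, and no formal charge is left. C2-C8 is a double bond in that ring, N7-C4 has dropped to a single bond, and C4 is a stereocentre.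

Counted from the complex of the two partners: electronic energies, gas phase, geometries from B3LYP-D3(BJ)/def2-SVP throughout. This step's barrier is 6.4 kcal/mol at B3LYP-D3(BJ)/def2-SVP and 7.9 kcal/mol at ωB97M-V/def2-TZVP: it moves by +1.5 kcal/mol. In its class 37 steps are computed alike, median move +0.9 kcal/mol; eight of ten are found in the span from -0.1 kcal/mol to +1.5 kcal/mol: this step lies at the upper edge of that span. The allowance is larger than the size of the class's median move, +0.9 kcal/mol, and carries more weight; the barrier at ωB97M-V/def2-TZVP of a next step computed alike is estimated by its barrier at B3LYP-D3(BJ)/def2-SVP with the class's median added, give or take 1.0 kcal/mol: in eight of ten cases or more a counted step stayed within the allowance. This step's own barriers, 6.4 kcal/mol at B3LYP-D3(BJ)/def2-SVP and 7.9 kcal/mol at ωB97M-V/def2-TZVP, differ by 1.5 kcal/mol; the sum with the median is 7.3 kcal/mol, 0.6 kcal/mol the distance left: within the allowance. This step belongs to the 37 steps counted.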